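`O=C1CC[N+:8](=[CH2:6])[N-:5]1.COC(=O)O[CH:3]=[CH2:4]>>COC(=O)O[C@H:3]1[CH2:6][N:8]2CCC(=O)[N:5]2[CH2:4]1`

`O=C1CC[N+:8](=[CH2:6])[N-:5]1.C[CH:3]=[CH2:4]>>C[C@@H:3]1[CH2:6][N:8]2CCC(=O)[N:5]2[CH2:4]1`

The two reactions drawn here belong to one class: read from left to right, each is a 1,3-dipolar cycloaddition of an azomethine imine to an alkene.

The dipole is the same in the methoxycarbonyloxy member and the methyl member: a five-membered ring of three carbons and the two nitrogens N5 and N8. N8 carries the formal positive charge and a double bond to the exocyclic methylene carbon C6; N5 carries the formal negative charge and is bonded to the ring's carbonyl carbon. The alkene in both members has a double bond between the terminal methylene carbon C4 and C3, which holds one hydrogen and one substituent. In both reactions two bonds form, C6-C3 and N5-C4, and no bond breaks. C6-N8 drops to a single bond, and C3-C4 drops to a single bond. The one change between the members lies on C3: the methoxycarbonyloxy member has the methoxycarbonyloxy group there, joined through its oxygen, and the methyl member has a methyl group. That group sits directly on a reacting atom, one end of the new bond C6-C3. Each product is a neutral bicycle of two five-membered rings sharing N5 and N8: the original ring with its carbonyl, and a new ring of N8, C6, C3, C4 and N5, with the varied group on C3.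

All barriers here come from one level, B3LYP-D3(BJ)/def2-SVP, in the gas phase; no lower barrier is named where the two lie within 1.0 kcal/mol; the zero of both barriers is the separated molecules; both kinds of energy rest on the geometries computed at B3LYP-D3(BJ)/def2-SVP, and the harmonic frequencies are computed there too; a free energy here means 298.15 K and an ideal gas at 1 atm for every molecule; the free energy, unlike the electronic energy, counts that two separate molecules give up free motion to reach one saddle point.

The methoxycarbonyloxy member comes to a barrier of 5.2 kcal/mol in electronic energy, the methyl member to one of 7.9 kcal/mol: the methoxycarbonyloxy member has the lower barrier, by 2.7 kcal/mol.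

In free energy, the methoxycarbonyloxy member has a barrier of 20.5 kcal/mol and the methyl member one of 22.9 kcal/mol, a gap of 2.4 kcal/mol with the methoxycarbonyloxy member as the lower.

Going from electronic energy to free energy, the barrier of the methoxycarbonyloxy member moves by +15.3 kcal/mol, that of the methyl member by +15.0 kcal/mol; the gap, the methyl member's barrier less the methoxycarbonyloxy member's, goes from +2.7 kcal/mol to +2.4 kcal/mol: a move of 0.3 kcal/mol.

Over 94 counted pairs, made of 113 reactions of this class, a single barrier moves by a median of 15.2 kcal/mol, the gap of a pair by a median of 0.5 kcal/mol, signs left aside; eight of ten gaps stay within 1.0 kcal/mol; 63 of the pairs have a gap that is called in electronic energy: in free energy the order is kept in 57 of these, turned round in none and too close to call in 6; this pair is one of those counted.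

With a further pair of the class in view, the estimate of the gap in free energy is the gap in electronic energy, to within 1.0 kcal/mol in eight cases of ten; against a gap's 0.5 kcal/mol, a barrier's own median move is 15.2 kcal/mol: twice as much or more; these numbers are on the change of the kind of energy alone, not on how true the harmonic treatment is.

This pair's own move of the gap, 0.3 kcal/mol, lies within the 1.0 kcal/mol that covers eight cases of ten; the methoxycarbonyloxy member has the lower barrier in electronic energy and in free energy alike: the order holds.

How often such an estimate holds was counted on some computed cases of the class; for further cases it may hold less often.

Each member's transition state is the endo one; the exo paths are not compared here.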